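What happens to the bonds of these two molecules in this step, and how high is its barrier?

In `O=[N+]([O-])c1ccc([CH2:1][Cl:3])cc1`, C1 is a methylene carbon that bears Cl3 and a benzene ring, and the ring carries a nitro group at the para position. In `C[S:6]C`, S6 carries two methyl groups. The step as drawn is `C[S:6]C.O=[N+]([O-])c1ccc([CH2:1][Cl:3])cc1>>C[S+:6](C)[CH2:1]c1ccc([N+](=O)[O-])cc1.[Cl-:3]`. As drawn, from left to right, this step is a bimolecular alkylation of a sulfide by an alkyl halide to a sulfonium salt. Partner A is `C[S:6]C`, which bears S6, and partner B is `O=[N+]([O-])c1ccc([CH2:1][Cl:3])cc1`, which bears C1 and Cl3. S6-C1 forms and C1-Cl3 breaks.

The forecaster reasoned that two neutral molecules become a pair of ions, so it expected the polar medium to be essential to the barrier. The forecaster reasoned that the ring on C1 should ease the climb. It judged sulfur a soft nucleophile suited to that carbon, and it judged chloride a fair leaving group. Bonds to sulfur were thought to run long, so S6-C1 should still be stretched at the transition state. The forecaster expected C1-Cl3 to be stretched as well. By bond order is meant the Wiberg bond order in the IAO basis, by charge the IAO charge, at B3LYP-D3(BJ)/ma-def2-SVP (with p functions on hydrogen). The forecaster argued that charge separation and the ring on C1 should make bond breaking run ahead of bond making, so C1-Cl3 should have lost a larger share of its order than S6-C1 had gained.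

The optimised structure has lengths of 2.57 Å for S6-C1 and 2.43 Å for C1-Cl3 at the transition state. S6, C1 and Cl3 stand with an angle S6-C1-Cl3 of 166° at the transition state. The two ends of the path have C1-Cl3 at 1.85 Å at the reactant end of the path and S6-C1 at 1.85 Å at the product end of the path. Now the two distances. The blind forecast of 2.45 Å for S6-C1 at the transition state came out 0.12 Å too short, which counts as a hit. The forecast of 2.35 Å for C1-Cl3 came out 0.08 Å too short, which counts as a hit. The path has a single stage, and the saddle point has a single imaginary frequency of 311i cm-1.

How far has each bond come? S6-C1 stands at 35% of its change in bond order at the transition state, and C1-Cl3 stands at 60% of its change in bond order. On the relative progress of the two bonds, the blind forecast that C1-Cl3 would be further along than S6-C1 at the transition state holds: at the transition state, S6-C1 is less advanced than C1-Cl3. Where between reactant and product does the structure lie? On average the two forming and breaking bonds stand at 47% of their change in bond order at the transition state, and this is a central transition state.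

Which partner gives electrons? Partner A has given up 0.33 e of charge at the transition state, and partner B has taken up 0.33 e of charge at the transition state.

Now the height of the step. Unless something else is named, an energy here is an electronic energy at ωB97M-V/def2-TZVP on geometries from B3LYP-D3(BJ)/ma-def2-SVP (with p functions on hydrogen) in a conductor-like polarizable continuum model of acetonitrile, and a barrier is counted from the separated molecules; the geometries were optimised in that medium too. The calculation gives a 17.4 kcal/mol barrier in electronic energy above the separated molecules at ωB97M-V/def2-TZVP//B3LYP-D3(BJ)/ma-def2-SVP (with p functions on hydrogen) in a conductor-like polarizable continuum model of acetonitrile. The blind forecast of 22.0 kcal/mol for the barrier in electronic energy above the separated molecules at ωB97M-V/def2-TZVP//B3LYP-D3(BJ)/ma-def2-SVP (with p functions on hydrogen) in a conductor-like polarizable continuum model of acetonitrile came out 4.6 kcal/mol too high.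

What does it cost to bend each partner into shape, and what does their interaction return? The 0.2 kcal/mol of electronic energy to distort partner A, the 19.5 kcal/mol of electronic energy to distort partner B and the electronic interaction energy of -13.8 kcal/mol between them add up to the barrier of 5.9 kcal/mol in electronic energy above the separated molecules at B3LYP-D3(BJ)/ma-def2-SVP (with p functions on hydrogen) in a conductor-like polarizable continuum model of acetonitrile.

Where does the step end? The balance of the step is a -1.5 kcal/mol reaction energy in electronic energy between the separate, relaxed molecules of the two sides at ωB97M-V/def2-TZVP//B3LYP-D3(BJ)/ma-def2-SVP (with p functions on hydrogen) in a conductor-like polarizable continuum model of acetonitrile.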